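Question: for the addition of `C=C[N:1]=[N+:7]=[N-:4]` to `C[C:9](C)=[CH:2]C=O`, follow the bonds that change along the path, locate the transition state on it and give the barrier.

The reacting atoms form a ring of five: N1, N7 and N4 from the azide, C2 and C9 from the alkene. With labels the reaction is `C=C[N:1]=[N+:7]=[N-:4].C[C:9](C)=[CH:2]C=O>>C=C[N:1]1[N:7]=[N:4][C@H:2](C=O)[C:9]1(C)C`. In the azide, N1 carries the vinyl group, N7 is the middle nitrogen with the formal positive charge, and N4 is the terminal nitrogen with the formal negative charge. In the enal, C9 carries the two methyl groups and C2 carries one hydrogen and the aldehyde group. Two bonds form. N1-C9 forms between the substituted nitrogen and the dimethyl carbon. N4-C2 forms between the terminal nitrogen and the carbon next to the aldehyde. Inside the ring, N1-N7 drops to a single bond and C9-C2 drops to a single bond. The vinyl group, the aldehyde group and the methyl groups keep their bonds as drawn. The product `C=CN1N=N[C@H](C=O)C1(C)C` holds a five-membered ring with three nitrogens in a row and two carbons.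

Three things are open. How are the changes spread along the path? Where on that path is the top of the energy profile, and how far have the two new bonds come there? How high is the top?

Two conventions come in at this place. For the bonds, the charges are IAO charges and the bond orders are of Wiberg's kind, in the IAO basis. For the energies, barriers are counted from the complex of the two partners; unless something else is named they are given in electronic energy, in the gas phase, at B3LYP-D3(BJ)/def2-SVP.

On the spread of the changes, along the path the bonds change in one stage.

The place to look at next is the gap between the azide ends and the two alkene carbons at the top of the profile. The calculation finds that at 44% of the stretch of the path in which the bonds change the electronic energy at B3LYP-D3(BJ)/def2-SVP in the gas phase is 19.1 kcal/mol above the complex of the two partners, with N1-C9 at 2.08 Å (bond order 0.35), N4-C2 at 2.20 Å (0.33). This point is the saddle point itself: the transition state lies at 44% of the stretch of the path in which the bonds change. As for its position, judged by how far the bond changes have come, the transition state is early. Which of the two new bonds has come further there? In the optimised structure, N1-C9 and N4-C2 are about equally far along at the transition state.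

The height of the top is then the answer to the third question. The path's own value is a barrier of 19.1 kcal/mol in electronic energy above the complex of the two partners at B3LYP-D3(BJ)/def2-SVP in the gas phase. A single-point energy on the same geometries yields a barrier of 23.2 kcal/mol in electronic energy above the complex of the two partners at ωB97M-V/def2-TZVP//B3LYP-D3(BJ)/def2-SVP in the gas phase.

Beyond the saddle point, each new bond has a midpoint of its change. For the bond at the dimethyl carbon, N1-C9 is half changed at 54% of the stretch of the path in which the bonds change. For the bond at the carbon next to the aldehyde, N4-C2 is half changed at 57% of that stretch.

What remains is the product end of the path, where the thing to look at is the two ring-closing distances and the energy of the closed ring against the starting complex. Computed there, at 98% of the stretch of the path in which the bonds change the electronic energy at B3LYP-D3(BJ)/def2-SVP in the gas phase is 7.7 kcal/mol below the complex of the two partners, with N1-C9 at 1.57 Å (bond order 0.88), N4-C2 at 1.58 Å (0.91).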